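This case concerns one step, and the forecaster came to it with a limited view: it could see the structures, the bonds that change, the level of theory and the medium, and it could see no number from the calculation. The reaction as drawn is `[H]/N=[CH:3]\[N:9]=[C:8](\N)[NH:4]C>>[H]/N=[CH:3]\[NH:4]C.N[C:8]#[N:9]`. In the reactant, C3 carries a doubly bonded nitrogen and is joined to N9, and N9 is doubly bonded to C8. C8 also bears an amino group and N4, and N4 carries a methyl group and a hydrogen. The drawing requires that N4-C3 forms and that C3-N9 and N4-C8 break. C8-N9 is drawn double on the left and triple on the right. The four atoms C3, N9, C8 and N4 make up the ring of the transition state.

The forecaster pictured a four-centre fragmentation in which N4 would swing over to C3. It reasoned that N4 would attack C3 with what it mistook for an in-plane lone pair, though in the reactant the only lone pair on N4 lies out of the plane, conjugated with C8-N9. The forecaster argued that the electrons could then move through orthogonal orbitals, and that this would keep the barrier beneath what a thermal ring closure would demand. The forecaster also thought that the small ring would impose poor orbital overlap, and that the products would not lie strongly downhill from the conjugated reactant. Those opposing effects should yield a single estimate of the barrier.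

For the transition state, the forecaster expected N4 to be partly detached from C8 and partly attached to C3. The forecaster inferred a length for each of these two partial bonds from the size of the ring, and it expected N4-C8 to be a little shorter because that bond would be reluctant to lengthen. The transition state should sit midway between reactant and products, since both partial bonds should be alike in length and C3-N9 only moderately stretched.

The calculation locates a transition state with a single imaginary frequency of 395i cm-1. In that mode C3-N9 makes up 62% of the stretching of the three forming and breaking bonds in the imaginary mode, while N4-C3 makes up 25% of the stretching of the three forming and breaking bonds in the imaginary mode and N4-C8 makes up 13% of the stretching of the three forming and breaking bonds in the imaginary mode.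

The energies come next, and unless something else is named, an energy here is an electronic energy at ωB97M-V/def2-TZVP on geometries from B3LYP-D3(BJ)/def2-SVP in the gas phase, and a barrier is counted from the minimum at the reactant end of the path. The step as a whole comes with a reaction energy in electronic energy between the minima at the two ends of the path at ωB97M-V/def2-TZVP//B3LYP-D3(BJ)/def2-SVP in the gas phase that comes to 15.4 kcal/mol. The climb from the reactant comes out as a 72.2 kcal/mol barrier in electronic energy above the minimum at the reactant end of the path at ωB97M-V/def2-TZVP//B3LYP-D3(BJ)/def2-SVP in the gas phase, and the blind forecast of 40.0 kcal/mol for the barrier in electronic energy above the minimum at the reactant end of the path at ωB97M-V/def2-TZVP//B3LYP-D3(BJ)/def2-SVP in the gas phase came out 32.2 kcal/mol too low.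

Turning to the geometry, the forming bond ends the path with N4-C3 measuring 1.39 Å at the product end of the path. The optimised structure has N4-C3 measuring 1.62 Å at the transition state, and the forecast of 1.70 Å for N4-C3 came out 0.08 Å too long, which counts as a hit. One of the breaking bonds opens the path with N4-C8 measuring 1.37 Å at the reactant end of the path. In the computed structure of the saddle region stands N4-C8 measuring 1.54 Å at the transition state, and the forecast of 1.65 Å for N4-C8 came out 0.11 Å too long, which counts as a hit. The other breaking bond opens with C3-N9 measuring 1.38 Å at the reactant end of the path, and the transition state has C3-N9 measuring 2.03 Å at the transition state.

How far has each bond come, and how are the electrons shared out? For what follows, the bond orders are of Wiberg's kind, in the IAO basis and the charges are IAO charges, at B3LYP-D3(BJ)/def2-SVP. The transition state carries a bond order of 0.72 for N4-C3 at the transition state, a bond order of 0.37 for C3-N9 and a bond order of 0.78 for N4-C8, alongside a bond order of 2.03 for C8-N9. The charge at N4 runs from -0.34 e on N4 at the reactant end of the path to -0.18 e on N4 at the transition state, and the charge at C8 runs from 0.36 e on C8 at the reactant end of the path to 0.25 e on C8 at the transition state. Along the path the bonds change in one stage; along the path C3-N9 and N4-C3 change together, and along the path C3-N9 changes before N4-C8. In terms of progress, N4-C3 stands at 64% of its change in bond order at the transition state, while C3-N9 stands at 68% of its change in bond order. For the remaining bond, N4-C8 stands at 33% of its change in bond order. The three forming and breaking bonds have made 55% of their change in bond order on average, with a synchronicity of 0.80 at the transition state. The blind forecast that the transition state would be central holds: the transition state is central.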